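Two bonds have to be made in `Fc1cccc([N:8]=[N+:3]=[N-:9])c1.CS[C:7]#[C:1]C>>CS[c:7]1[n:8](-c2cccc(F)c2)[n:3][n:9][c:1]1C`: N8-C7 and N9-C1. No bond is drawn as broken: every atom of the two reactants stays attached to the neighbours it had, and the two molecules become one. As drawn, from left to right, this step is a 1,3-dipolar cycloaddition of an azide to an alkyne.

The azide `[N-:9]=[N+:3]=[N:8]c1cccc(F)c1` is a benzene ring with fluorine on one carbon and a chain of three nitrogen atoms on another, the two substituted carbons being separated by one ring carbon. N8 is the nitrogen attached to that ring, N3 the central one with the formal positive charge, and N9 the terminal one with the formal negative charge. The alkyne `C[C:1]#[C:7]SC` has a methylthio group on C7 and a methyl group on C1. The drawing joins N8 to the carbon that bears sulfur and N9 to the carbon that bears the methyl group. Among the reacting atoms also stand N3-N9, between the central and the terminal nitrogen, and C7-C1, the triple bond of the alkyne. The product `CS[c:7]1[c:1](C)[n:9][n:3][n:8]1-c1cccc(F)c1` has a five-membered ring of three nitrogen atoms and two carbon atoms. The aryl group stays on N8, the methylthio group on C7 and the methyl group on C1. The fluorine and the benzene ring are carried through unchanged in the drawing.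

Read from the structures alone, the step leaves open the energies and the position of the transition state. In this discussion, energies are given in electronic energy at B3LYP-D3(BJ)/def2-SVP in the gas phase and a barrier is counted from the complex of the two partners, unless something else is named. For the bonds, bond orders are Wiberg bond orders in the IAO basis. Along the path the bonds change in one stage.

Where does the transition state lie? 29% of the stretch of the path in which the bonds change lies before the transition state. The bonds to look at there are N8-C7 and N9-C1. 29% of the way along the stretch of the path in which the bonds change, the electronic energy at B3LYP-D3(BJ)/def2-SVP in the gas phase lies 21.3 kcal/mol above the complex of the two partners; N8-C7 measures 2.28 Å (bond order 0.24), N9-C1 measures 2.07 Å (0.33).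

How high is that transition state? The calculation assigns it a barrier of 21.3 kcal/mol at B3LYP-D3(BJ)/def2-SVP in the gas phase, in electronic energy, above the complex of the two partners. Beside it stands a barrier of 25.5 kcal/mol at ωB97M-V/def2-TZVP//B3LYP-D3(BJ)/def2-SVP in the gas phase, in electronic energy, above the complex of the two partners.

How far have the two forming bonds changed at that place? At the transition state the two forming bonds stand, on average, at 23% of their change in bond order; under 40% counts as early and over 60% as late, so it is early; the per cent of the stretch measures something else, the place on the way.

Beyond the transition state, the bonds to look at are again N8-C7 and N9-C1. 97% of the way along the stretch of the path in which the bonds change, the electronic energy at B3LYP-D3(BJ)/def2-SVP in the gas phase lies 35.6 kcal/mol below the complex of the two partners; N8-C7 measures 1.50 Å (bond order 1.11), N9-C1 measures 1.38 Å (1.25). The point at 97% of that stretch is not the path's end: its energy stands 25.3 kcal/mol above the minimum at the product end of the path. The step carries a -60.9 kcal/mol reaction energy at B3LYP-D3(BJ)/def2-SVP in the gas phase, in electronic energy, between the minima at the two ends of the path.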